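How high is the barrier in each of these molecules? The origin of energies and coordinates is the neural network potential OrbMol v2. I begin with the drawings and leave the energies for the end of these notes, and for each drawing I take the same route: find the axis, list its neighbours, pair them up for the pass, then follow the angle between the rings. In each the step is a biaryl-type turn through the plane.

Compound P is `c1(nc2CCNCc2s1)C(=O)Nc1[c:3]([CH3:2])[c:5](-[c:1]2[c:4](c(OC)cc[cH:7]2)F)[cH:8]cc1`. Here C5-C1 joins a benzene ring with a methoxy group to a second benzene ring, whose amide nitrogen leads through a carbonyl to a thiazole fused with a saturated amine ring. Of the four atoms beside the axis of compound P, C8 bears a hydrogen, C3 bears a methyl group, C7 bears a hydrogen and C4 bears a fluorine. In the flat form of compound P C3 lines up with C7, and C8 with C4. At the transition state the twist of one ring against the other of compound P comes to 7°; it is about 60° before the turn and about 90° after the turn. Where C3 of compound P passes C7, H2···H7 closes to 1.86 Å in the transition state.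

Compound Q is `CC1(C(=O)Nc2c[cH:10][c:15](-[c:12]3[cH:16]cc([n:13]3[CH3:14])C#N)[c:9](c12)F)C`. Its C12-C15 bond links a pyrrole ring with a nitrile group to a benzene ring fused with a lactam, and a pair of methyl groups sits on one carbon of that lactam. Of the four atoms beside the axis of compound Q, C9 bears a fluorine, C10 bears a hydrogen, N13 bears a methyl group and C16 bears a hydrogen. At the saddle point N13 of compound Q faces C10 and C16 faces C9. The angle between the two ring planes of compound Q is about 55° before the turn, 0° in the transition state and about 55° after the turn. Where N13 of compound Q passes C10, H14···H10 closes to 2.03 Å at the transition state.

Compound R is `[c:22]1([c:20](ccc[cH:17]1)/[CH:25]=N/NCCN1CCC[C@H](C1)C(O)=O)-[c:19]1[c:21](cc(c[cH:23]1)C)C`. The bond C22-C19 links a benzene ring to a second benzene ring with a further methyl group, and from C25 a hydrazone chain runs through an ethylene link to a piperidine ring with a carboxylic acid. Around C22-C19 of compound R, C20 bears an alkene or imine carbon, C17 bears a hydrogen, C21 bears a methyl group and C23 bears a hydrogen. At the transition state C20 of compound R faces C23 and C17 faces C21. The twist of one ring against the other of compound R goes from about 70° before the turn to 4° at the transition state and to about 70° after the turn. Where C20 of compound R passes C23, H25···H23 closes to 2.03 Å at the saddle point. The group joined through C20-C25 of compound R turns as well.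

How do the barriers rank? The potential approximates ωB97M-V/def2-TZVPD. Time to open the numbers and write them down in turn. Counting starts at the first minimum, in gas-phase electronic energy. My notes list a climb of 5.4 kcal/mol to the saddle point for compound Q and a climb of 14.2 kcal/mol to the saddle point for compound P. They end with a 20.8 kcal/mol barrier for compound R. One starting conformer of each molecule was followed. The second minimum of compound P sits 1.2 kcal/mol above the first. The end minus the start of compound Q comes to 0.0 kcal/mol, and the two count as level. One saddle point was computed for each molecule, and more may exist. Counted from the start, the final form of compound R is 2.0 kcal/mol higher. The molecules differ in more than the groups beside the axis. Now for the order I asked about at the start of this list. Ranked by rising barrier: compound Q, compound P, compound R.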